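`COC(=O)[C:8]1=[CH:3]C[CH:2]=[CH:4]1.FC[CH:6]=[O:9]`

Exam question: how high is the barrier of this step, and what does that number stand for?

The ester group sits on C8 of the five-membered ring in `COC(=O)[C:8]1=[CH:3]C[CH:2]=[CH:4]1`, and C8 is bonded to C3 and C4. A methylene group joins C3 to C2. The fluoromethyl group sits on C6, the carbonyl carbon of `FC[CH:6]=[O:9]`, whose oxygen is O9. The step as drawn is `COC(=O)[C:8]1=[CH:3]C[CH:2]=[CH:4]1.FC[CH:6]=[O:9]>>COC(=O)[C:8]1=[CH:4][C@H:2]2C[C@@H:3]1[C@@H:6](CF)[O:9]2`. C3-C6 and C2-O9 form. C8-C4 rises to a double bond, while C3-C8, C4-C2 and C6-O9 each drop to a single bond. The reacting atoms form a ring of six atoms at the transition state, which is endo. As drawn, from left to right, this step is a hetero-Diels-Alder reaction of a diene with a heterodienophile.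

The forecaster reasoned that a carbonyl group would be a poorer dienophile than an alkene because its carbon-oxygen pi bond was strong and polarized. It reasoned that the ester group on C8 would withdraw electron density and weaken the polarity match. The fluoromethyl group on C6 should compensate in part by making the carbonyl carbon a stronger electrophile. The ring should also help by holding the diene ends ready to react. It concluded that the barrier would lie somewhat above that of the same ring with a plain alkene. The forecaster thought that trading two pi bonds for two sigma bonds would be favorable. It expected the strong carbon-oxygen pi bond and the new bicyclic framework to shrink the gain. It concluded that the reaction would be moderately downhill.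

Unless something else is named, an energy here is an electronic energy at ωB97M-V/def2-TZVP on geometries from B3LYP-D3(BJ)/def2-SVP in the gas phase and a barrier is counted from the separated molecules. For this saddle point, the calculation gives a 17.7 kcal/mol barrier at ωB97M-V/def2-TZVP//B3LYP-D3(BJ)/def2-SVP in the gas phase, in electronic energy, above the separated molecules. The blind forecast of 27.0 kcal/mol for the barrier in electronic energy above the separated molecules at ωB97M-V/def2-TZVP//B3LYP-D3(BJ)/def2-SVP in the gas phase proved 9.3 kcal/mol too high.

Zero-point energy is the vibrational energy that a molecule keeps even at absolute zero. With that term included, the saddle point stands at a 20.4 kcal/mol barrier at ωB97M-V/def2-TZVP//B3LYP-D3(BJ)/def2-SVP in the gas phase, in electronic energy with zero-point energy, above the separated molecules. Enthalpy comes next, with a 19.4 kcal/mol barrier at ωB97M-V/def2-TZVP//B3LYP-D3(BJ)/def2-SVP in the gas phase, in enthalpy, above the separated molecules. The step then shows a 34.1 kcal/mol barrier at ωB97M-V/def2-TZVP//B3LYP-D3(BJ)/def2-SVP in the gas phase, in free energy (harmonic, 1 atm), above the separated molecules. Treating the low modes differently brings a 34.5 kcal/mol barrier at ωB97M-V/def2-TZVP//B3LYP-D3(BJ)/def2-SVP in the gas phase, in free energy (low modes after Grimme, 1 atm), above the separated molecules. The change of standard state brings a 32.2 kcal/mol barrier at ωB97M-V/def2-TZVP//B3LYP-D3(BJ)/def2-SVP in the gas phase, in free energy (harmonic, 1 M), above the separated molecules and a 32.6 kcal/mol barrier at ωB97M-V/def2-TZVP//B3LYP-D3(BJ)/def2-SVP in the gas phase, in free energy (low modes after Grimme, 1 M), above the separated molecules.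

The same geometries can now go through other functionals and basis sets, and the barrier in electronic energy above the separated molecules in the gas phase, always with the saddle point and the minima on both sides as optimised at B3LYP-D3(BJ)/def2-SVP, comes to 12.4 kcal/mol at B3LYP-D3(BJ)/def2-SVP, 9.9 kcal/mol at PBE0-D3(BJ)/def2-SVP, 15.6 kcal/mol at ωB97X-D/def2-SVP, 20.6 kcal/mol at ωB97X-D/def2-TZVP and 17.7 kcal/mol at ωB97M-V/def2-TZVP. Each shift can also be read on its own. With B3LYP-D3(BJ)/def2-SVP as the reference, PBE0-D3(BJ)/def2-SVP//B3LYP-D3(BJ)/def2-SVP gives a barrier, counted from the separated molecules, that is 2.5 kcal/mol lower, in electronic energy in the gas phase. With B3LYP-D3(BJ)/def2-SVP as the reference, ωB97X-D/def2-SVP//B3LYP-D3(BJ)/def2-SVP gives a barrier, counted from the separated molecules, that is 3.2 kcal/mol higher, in electronic energy in the gas phase. In the same way, with B3LYP-D3(BJ)/def2-SVP as the reference, ωB97X-D/def2-TZVP//B3LYP-D3(BJ)/def2-SVP gives a barrier, counted from the separated molecules, that is 8.2 kcal/mol higher, in electronic energy in the gas phase.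

The step leads to `COC(=O)C1=C[C@H]2C[C@@H]1[C@@H](CF)O2`. The geometry's own level gives a -3.8 kcal/mol reaction energy at B3LYP-D3(BJ)/def2-SVP in the gas phase, in electronic energy, between the minima at the two ends of the path. The path shows a -8.2 kcal/mol reaction energy at ωB97M-V/def2-TZVP//B3LYP-D3(BJ)/def2-SVP in the gas phase, in electronic energy, between the minima at the two ends of the path. The two sides give a -14.9 kcal/mol reaction energy at ωB97M-V/def2-TZVP//B3LYP-D3(BJ)/def2-SVP in the gas phase, in electronic energy, between the separate, relaxed molecules of the two sides. The blind forecast of -17.0 kcal/mol for the reaction energy in electronic energy between the separate, relaxed molecules of the two sides at ωB97M-V/def2-TZVP//B3LYP-D3(BJ)/def2-SVP in the gas phase proved 2.1 kcal/mol too low.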